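Which bonds have to be made and which broken, between which labelled atoms, in `CO[C:2](C(=[OH+])[C:7](F)=[CH2:9])=[CH2:8]>>CO[C:2]1=C(O)[C+:7](F)[CH2:9][CH2:8]1`?

As drawn, from left to right, this step is a Nazarov cyclisation.

One bond has to be made: C9-C8, between the two methylene ends. No bond breaks. C9-C7 drops to a single bond, and C2-C8 drops to a single bond.

What kind of molecule carries these bonds? The reactant is a cation built on an open chain of five carbons, running C8, C2, an unlabelled central carbon, C7, C9. The central carbon holds a doubly bonded oxygen, and that oxygen bears one hydrogen and the formal positive charge. A carbon-carbon double bond stands on either side of the central carbon: C2-C8 on one side, C9-C7 on the other.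

What sits at the reacting atoms? C2 bears a methoxy group and C7 bears a fluorine. C8 and C9 each bear two hydrogens, and neither methylene end carries a substituent.

Does any hydrogen change its place? None does: the oxygen keeps its hydrogen, and C8 and C9 keep two each.

What is new in the product? C9-C8 closes a ring of five atoms, with C2, the central carbon, C7, C9 and C8 as its members. A new double bond joins C2 to the central carbon, whose oxygen is now a hydroxy group. The formal positive charge now stands on C7, which still bears the fluorine.

Both barriers are electronic energies in the gas phase, counted from the reactant at its lowest located minimum, on geometries from B3LYP-D3(BJ)/def2-SVP.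

At M06-2X/def2-TZVP this step's barrier is 21.1 kcal/mol, at ωB97M-V/def2-TZVP 20.1 kcal/mol: a move by -1.0 kcal/mol. In its class, 73 steps computed alike, the same change comes to -0.7 kcal/mol in the median and to between -1.6 kcal/mol and -0.3 kcal/mol in eight of ten: this step lies inside that span. For a next step of this class computed alike: add the class's median to the barrier at M06-2X/def2-TZVP and allow for 0.9 kcal/mol: in eight of ten or more of these steps the sum lay that near the barrier at ωB97M-V/def2-TZVP. For this step too the sum came within the allowance: 20.4 kcal/mol, 0.3 kcal/mol from its barrier at ωB97M-V/def2-TZVP; with nothing added the two barriers lie 1.0 kcal/mol apart; this step is one of the 73 steps counted.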